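`[CH:3]#[N+:4][NH-:1].C/[CH:8]=[CH:2]\C1OCCO1`

How high is the barrier of this step, and by how much does the number differ from one level of theory to another?

The ring in which the bonds change has five atoms at the saddle point, C3, N4, N1, C8 and C2, in the reaction `[CH:3]#[N+:4][NH-:1].C/[CH:8]=[CH:2]\C1OCCO1>>C[C@H:8]1[NH:1][N:4]=[CH:3][C@H:2]1C1OCCO1`. The two new bonds are C3-C2 and N1-C8. C2-C8 drops to a single bond, and C3-N4, drawn triple in the reactant, is drawn double in the product. The methyl group stays on C8, and the ring with two oxygen atoms stays on C2.

The step drawn here, read from left to right, is a 1,3-dipolar cycloaddition of a nitrile imine to an alkene.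

The saddle point and the minima on both sides were optimised at B3LYP-D3(BJ)/def2-SVP, and every other level below is a single point on those geometries. What barrier does the geometry's own level give, what do the other levels give, and how large is each shift against the geometry's own level?

The setting, unless another is named: electronic energy, B3LYP-D3(BJ)/def2-SVP, the gas phase, with a barrier measured from the separated molecules. The step has a 2.9 kcal/mol barrier above the separated molecules, in electronic energy at B3LYP-D3(BJ)/def2-SVP in the gas phase. For the whole step the calculation finds a -65.5 kcal/mol reaction energy between the separate, relaxed molecules of the two sides, in electronic energy at B3LYP-D3(BJ)/def2-SVP in the gas phase.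

The first single point keeps the basis set and leaves out the dispersion term. It yields a 9.5 kcal/mol barrier above the separated molecules, in electronic energy at B3LYP/def2-SVP//B3LYP-D3(BJ)/def2-SVP in the gas phase. Its figure for the whole step is a -59.0 kcal/mol reaction energy between the separate, relaxed molecules of the two sides, in electronic energy at B3LYP/def2-SVP//B3LYP-D3(BJ)/def2-SVP in the gas phase. At B3LYP-D3(BJ)/def2-SVP, in electronic energy, the D3(BJ) dispersion term lowers the barrier, counted from the separated molecules, by 6.6 kcal/mol.

The second single point restores the dispersion term and changes the basis set. Here the step has a 5.9 kcal/mol barrier above the separated molecules, in electronic energy at B3LYP-D3(BJ)/def2-TZVP//B3LYP-D3(BJ)/def2-SVP in the gas phase. The whole step comes to a -58.4 kcal/mol reaction energy between the separate, relaxed molecules of the two sides, in electronic energy at B3LYP-D3(BJ)/def2-TZVP//B3LYP-D3(BJ)/def2-SVP in the gas phase. From B3LYP-D3(BJ)/def2-SVP to B3LYP-D3(BJ)/def2-TZVP//B3LYP-D3(BJ)/def2-SVP the barrier, counted from the separated molecules, rises by 3.0 kcal/mol; both barriers are in electronic energy in the gas phase.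

The third single point changes the functional and keeps that basis set. The step now has a 6.3 kcal/mol barrier above the separated molecules, in electronic energy at ωB97M-V/def2-TZVP//B3LYP-D3(BJ)/def2-SVP in the gas phase. The whole step comes to a -70.4 kcal/mol reaction energy between the separate, relaxed molecules of the two sides, in electronic energy at ωB97M-V/def2-TZVP//B3LYP-D3(BJ)/def2-SVP in the gas phase. From B3LYP-D3(BJ)/def2-SVP to ωB97M-V/def2-TZVP//B3LYP-D3(BJ)/def2-SVP the barrier, counted from the separated molecules, rises by 3.4 kcal/mol; both barriers are in electronic energy in the gas phase.

The last single point changes both the functional and the basis set. It yields a 6.3 kcal/mol barrier above the separated molecules, in electronic energy at ωB97X-D/6-311+G(d,p)//B3LYP-D3(BJ)/def2-SVP in the gas phase. For the whole step it yields a -70.6 kcal/mol reaction energy between the separate, relaxed molecules of the two sides, in electronic energy at ωB97X-D/6-311+G(d,p)//B3LYP-D3(BJ)/def2-SVP in the gas phase. From B3LYP-D3(BJ)/def2-SVP to ωB97X-D/6-311+G(d,p)//B3LYP-D3(BJ)/def2-SVP the barrier, counted from the separated molecules, rises by 3.4 kcal/mol; both barriers are in electronic energy in the gas phase.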